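Begin with the drawings alone: which groups sit on or next to the reacting atoms? The ethoxy member is `CCO[c:6]1[cH:7][cH:5][c:8]([O:12][CH2:2][CH:3]=[CH2:11])[cH:1][cH:9]1` and the phenyl member is `c1ccc(-[c:6]2[cH:7][cH:5][c:8]([O:12][CH2:2][CH:3]=[CH2:11])[cH:1][cH:9]2)cc1`. In both, the allyl chain hangs on O12, and O12 is joined to ring carbon C8. The drawn reaction of the ethoxy member is `CCO[c:6]1[cH:7][cH:5][c:8]([O:12][CH2:2][CH:3]=[CH2:11])[cH:1][cH:9]1>>CCO[C:6]1=[CH:7][C@@H:5]([CH2:11][CH:3]=[CH2:2])[C:8](=[O:12])[CH:1]=[CH:9]1`. C5-C11 forms and O12-C2 breaks, and the phenyl member changes the same labelled atoms. The varied group sits on C6. That atom belongs to neither of these two bonds. C7 stands between C6 and C5, and across the ring C6 faces C8.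

What should a group in that seat do? The forecaster pictured a polarised transition state with positive charge on the ring carbons. It reasoned that the ethoxy group would push electron density into that part of the ring. It thought the phenyl group would be the weaker donor and would stabilise the transition state less. It assumed that the O12-C2 side would stay unchanged between the members. The forecaster concluded that the ethoxy member would have the lower barrier. It reasoned that the effect would pass through one ring carbon and guessed a figure for the gap.

What follows is electronic energy at ωB97M-V/def2-TZVP on geometries from B3LYP-D3(BJ)/def2-SVP in the gas phase, with each barrier counted from the reactant at its lowest located minimum, wherever nothing else is named. As to the two barriers, the blind forecast that the ethoxy member would have the lower barrier holds: the barrier in electronic energy above the reactant at its lowest located minimum at ωB97M-V/def2-TZVP//B3LYP-D3(BJ)/def2-SVP in the gas phase for the phenyl member, 40.5 kcal/mol, is higher than that for the ethoxy member, 38.0 kcal/mol. The blind forecast of 2.0 kcal/mol for the gap by which the ethoxy member would lie below the other, both barriers taken in electronic energy above the reactant at its lowest located minimum at ωB97M-V/def2-TZVP//B3LYP-D3(BJ)/def2-SVP in the gas phase, came out 0.5 kcal/mol too small, which counts as a hit. Set side by side, the barrier in electronic energy above the reactant at its lowest located minimum at ωB97M-V/def2-TZVP//B3LYP-D3(BJ)/def2-SVP in the gas phase of the ethoxy member lies 2.5 kcal/mol below that of the phenyl member.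

A barrier alone says nothing about the saddle point, so what do its bonds look like in each member? Bond orders are Wiberg bond orders in the IAO basis, at B3LYP-D3(BJ)/def2-SVP. The two members are about the same in the C5-C11 distance, the O12-C2 distance, the share of its change in bond order that C5-C11 has made and the share of its change in bond order that O12-C2 has made, all at the transition state. Within each member, the two bonds can still be set against each other: at the transition state of the ethoxy member, O12-C2 is further along than C5-C11, and at the transition state of the phenyl member, C5-C11 is less advanced than O12-C2. And where on the path does the saddle point stand? The transition state is central in both members.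

Where does the step end? The reaction energy in electronic energy between the reactant and the product, each at its lowest located minimum at ωB97M-V/def2-TZVP//B3LYP-D3(BJ)/def2-SVP in the gas phase for the phenyl member, 9.4 kcal/mol, is higher than that for the ethoxy member, 5.3 kcal/mol.

Finally the calculation repeats the comparison of barriers with the method behind the geometries, and the barrier in electronic energy above the reactant at its lowest located minimum at B3LYP-D3(BJ)/def2-SVP in the gas phase for the phenyl member, 34.5 kcal/mol, is higher than that for the ethoxy member, 32.1 kcal/mol.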